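`O=[C:7]=[C:4](Cl)Cl.C1COC([CH:5]=[O:2])O1`

C4-C5 and C7-O2 have to be made, and C4-C7 and C5-O2 each have to go from a double to a single bond, in `O=[C:7]=[C:4](Cl)Cl.C1COC([CH:5]=[O:2])O1>>O=[C:7]1[C:4](Cl)(Cl)[C@H:5](C2OCCO2)[O:2]1`. The step drawn here, read from left to right, is a [2+2] cycloaddition of a ketene with a carbonyl compound to a beta-lactone. One reactant is dichloroketene, `O=[C:7]=[C:4](Cl)Cl`. Its backbone is a row of three atoms: an unlabelled oxygen, then C7, then C4. C7 carries a double bond to each of these two neighbours and bears no other substituent. C4 bears two chlorine atoms and no hydrogen. The other reactant, `[O:2]=[CH:5]C1OCCO1`, is an aldehyde. Its carbonyl carbon C5 is double-bonded to O2, carries one hydrogen and is attached to a dioxolane ring. That ring has five members, two oxygen atoms and three carbon atoms. The ring carbon joined to C5 stands between the two ring oxygens, and the other two ring carbons are methylene groups bonded to each other. No bond of the dioxolane ring changes as drawn. Each new bond joins an atom of the ketene to an atom of the aldehyde: C4-C5 links two carbons, and C7-O2 links a carbon to the carbonyl oxygen of the aldehyde. In the ketene, C4-C7 drops to a single bond, and in the aldehyde, C5-O2 drops to a single bond. No atom is gained or lost. What is new in the product, `O=[C:7]1[O:2][C@@H:5](C2OCCO2)[C:4]1(Cl)Cl`, is a four-membered ring of C7, C4, C5 and O2, in which C7 keeps its unlabelled oxygen as a carbonyl group, C4 bears its two chlorines, and C5 is a stereocentre, drawn with one defined configuration, bearing its hydrogen and the dioxolane ring.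

B3LYP-D3(BJ)/def2-SVP for energies, geometries and harmonic frequencies alike, ideal gases at 298.15 K and 1 atm each; in this class two molecules meet at the saddle point, and barriers count from the separated molecules. The Gibbs free energy of activation is the electronic barrier plus the changes in zero-point energy and thermal enthalpy, plus the entropy term, which is minus the temperature times the change in entropy. In electronic energy 14.0 kcal/mol, in free energy 27.4 kcal/mol: this reaction's correction comes to +13.4 kcal/mol. By itself the entropy term is +13.1 kcal/mol: two molecules that moved freely are one unit at the saddle point, and that motion is now vibration. In the 380 reactions counted for this class the median correction is +14.2 kcal/mol, four in five from +13.6 kcal/mol to +15.1 kcal/mol; here it lies under that range. What to try on a further reaction of the class: add 14.2 kcal/mol, allow a margin of 0.9 kcal/mol; at least four cases in five stayed inside that. Here: 14.0 kcal/mol plus 14.2 kcal/mol makes 28.2 kcal/mol, against 27.4 kcal/mol computed: 0.8 kcal/mol apart, inside the margin; the margin is the longer of that range's two sides from the median, so a reaction beyond the end nearer the median can still lie inside it.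

How often such an estimate holds was counted on some computed cases of the class; for further cases it may hold less often.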